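A: Here is the reactant, `[H]/[N:6]=[CH:3]\[C:9](C)=[C:1](\N)O`. C1 carries an amino group and a hydroxyl group and is doubly bonded to C9. C9 bears a methyl group and is singly bonded to C3. C3 bears one hydrogen and is doubly bonded to the imine nitrogen N6.

B: Which ways can this four-atom chain go?

A: Two are on hand. On channel 1 the bond C1-N6 forms and a ring of four atoms results, `C[C:9]1=[CH:3][NH:6][C:1]1(N)O`. In that product C1-C9 and C3-N6 each drop to a single bond, and C9-C3 rises to a double bond. On channel 2 the hydrogen on C3, which we call H3, is the one that counts in `[H]/N=[CH:3]\[C:9](C)=[C:1](\N)O>>C[C:9](=[C:3]=N)[CH:1](N)O`. There C3-H3 breaks and C1-H3 forms, and the product is `CC(=C=N)C(N)O`.

B: In both cases the reacting atoms make a ring of four at the saddle point. What would one say from the drawings alone?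

A: The forecaster reasoned that the ring closure would pay for a small ring and for lost conjugation. It thought that the electrons would nonetheless reorganise in a cyclic, allowed manner, and that the nitrogen would be a good nucleophilic partner for C1. For the hydrogen shift the forecaster pictured a tight transition state with poorly matched orbital geometry. It reasoned that the two heteroatom groups on C1 would make that carbon a poor acceptor for the hydrogen. The forecaster expected that channel 1 would have the clearly lower barrier.

B: Before energies, how far have the bonds come at each saddle point? And what is the measure?

A: On the measure: by bond order is meant the Wiberg bond order in the IAO basis, at B3LYP-D3(BJ)/def2-SVP on the data set's geometries. For the ring closure, C1-N6 stands at 39% of its change in bond order at the transition state of channel 1, and the transition state of channel 1 is early.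

B: And the hydrogen shift?

A: There C1-H3 stands at 41% of its change in bond order at the transition state of channel 2, and C3-H3 stands at 52% of its change in bond order. The calculation also gives a synchronicity of 0.88 at the transition state of channel 2, and the transition state of channel 2 is central.

B: Now the heights. State the convention.

A: Throughout, energies are given in electronic energy at B3LYP-D3/TZVP in the gas phase, unless something else is named, and a barrier is counted from the reactant as the data set optimised it on its own. The energies are the RGD1 data set's own, at B3LYP-D3/TZVP; the set assigned each saddle point to its reaction with a trained classifier and reports no path followed from any of them at a DFT level; bond orders and charges are ours, at B3LYP-D3(BJ)/def2-SVP on the data set's geometries.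

B: Which barrier comes out where?

A: On the two barriers: the blind forecast that channel 1 would have the lower barrier holds: the barrier in electronic energy at B3LYP-D3/TZVP in the gas phase (above the reactant as the data set optimised it on its own) on channel 1, 45.4 kcal/mol, is lower than that on channel 2, 65.6 kcal/mol.

B: And the distance between them?

A: The calculation says that the barrier in electronic energy at B3LYP-D3/TZVP in the gas phase (above the reactant as the data set optimised it on its own) of channel 2 lies 20.2 kcal/mol above that of channel 1. On the size of that gap: the blind forecast of 25.0 kcal/mol for the gap by which channel 1 would lie below the other, both barriers taken in electronic energy at B3LYP-D3/TZVP in the gas phase (above the reactant as the data set optimised it on its own), came out 4.8 kcal/mol too large.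

B: What about the two product sides?

A: On the reaction energies the calculation finds that the reaction energy in electronic energy at B3LYP-D3/TZVP in the gas phase (between the molecules of the two sides, each as the data set optimised it on its own) on channel 2, 14.2 kcal/mol, is lower than that on channel 1, 26.4 kcal/mol.

B: And the verdict between the barriers?

A: By the computed barriers, channel 1 is favoured over channel 2, of the channels that the data set holds from this reactant.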